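A: Look at what sits on the reacting atoms in `O=[C:7]1[CH:8]=[C:9](Cl)[C@H:4]1Oc1ccccc1>>O=[C:7]=[CH:8]/[C:9](Cl)=[CH:4]\Oc1ccccc1`. C7 carries the carbonyl oxygen, C9 carries the chlorine, and C4 carries the phenoxy group and one hydrogen.

B: And the skeleton?

A: The reactant holds a four-membered ring. C7-C4 breaks, C7-C8 rises to a double bond, C9-C4 rises to a double bond, and C8-C9 drops to a single bond.

A: As drawn, from left to right, this step is an electrocyclic ring opening of a cyclobutenone to a vinylketene.

B: What would one expect from the structures alone?

A: The forecaster reasoned that an oxygen on the breaking carbon would prefer to rotate outward. It reasoned that the phenoxy group in this product would have rotated inward, so the barrier should lie above that of an outward opening. The forecaster thought that the opening would trade a carbonyl and a sigma bond for a less stable ketene. It expected the inward phenoxy group to add a penalty to the product, and it expected conjugation to make up for that only in part. The forecaster concluded that the step should cost energy overall.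

B: How high is the climb, then?

A: One convention comes in here: barriers are counted from the reactant at its lowest located minimum; unless something else is named they are given in electronic energy, in the gas phase, at ωB97M-V/def2-TZVP//B3LYP-D3(BJ)/def2-SVP. The calculation places the saddle point at a barrier of 34.0 kcal/mol in electronic energy above the reactant at its lowest located minimum at ωB97M-V/def2-TZVP//B3LYP-D3(BJ)/def2-SVP in the gas phase. The blind forecast of 31.0 kcal/mol for the barrier in electronic energy above the reactant at its lowest located minimum at ωB97M-V/def2-TZVP//B3LYP-D3(BJ)/def2-SVP in the gas phase lies 3.0 kcal/mol under the calculated value.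

B: Add the vibrational ground state.

A: That term brings us to a barrier of 32.1 kcal/mol in electronic energy with zero-point energy above the reactant at its lowest located minimum at ωB97M-V/def2-TZVP//B3LYP-D3(BJ)/def2-SVP in the gas phase.

B: And the enthalpy of activation?

A: The enthalpy of activation is the enthalpy difference between the transition state and the reactant. Here the calculation has a barrier of 32.2 kcal/mol in enthalpy above the reactant at its lowest located minimum at ωB97M-V/def2-TZVP//B3LYP-D3(BJ)/def2-SVP in the gas phase.

B: What comes next?

A: The harmonic treatment has a barrier of 31.9 kcal/mol in free energy (harmonic, 1 atm) above the reactant at its lowest located minimum at ωB97M-V/def2-TZVP//B3LYP-D3(BJ)/def2-SVP in the gas phase.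

B: With the low modes handled separately?

A: That treatment has a barrier of 32.0 kcal/mol in free energy (low modes after Grimme, 1 atm) above the reactant at its lowest located minimum at ωB97M-V/def2-TZVP//B3LYP-D3(BJ)/def2-SVP in the gas phase.

B: Now change the standard state.

A: The two versions then read as a barrier of 31.9 kcal/mol in free energy (harmonic, 1 M) above the reactant at its lowest located minimum at ωB97M-V/def2-TZVP//B3LYP-D3(BJ)/def2-SVP in the gas phase and a barrier of 32.0 kcal/mol in free energy (low modes after Grimme, 1 M) above the reactant at its lowest located minimum at ωB97M-V/def2-TZVP//B3LYP-D3(BJ)/def2-SVP in the gas phase.

B: All of those count from the reactant at its lowest located minimum. Is there another starting point?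

A: The path has its own minimum at the reactant end, and from there the count gives a barrier of 32.8 kcal/mol in electronic energy above the minimum at the reactant end of the path at ωB97M-V/def2-TZVP//B3LYP-D3(BJ)/def2-SVP in the gas phase.

B: Where does the step lead?

A: The opening has a reaction energy of -3.6 kcal/mol in electronic energy between the minima at the two ends of the path at ωB97M-V/def2-TZVP//B3LYP-D3(BJ)/def2-SVP in the gas phase. The step also shows a reaction energy of -6.5 kcal/mol in electronic energy between the minima at the two ends of the path at B3LYP-D3(BJ)/def2-SVP in the gas phase. The calculation adds a reaction energy of -2.4 kcal/mol in electronic energy between the separate, relaxed molecules of the two sides at ωB97M-V/def2-TZVP//B3LYP-D3(BJ)/def2-SVP in the gas phase. The blind forecast of 6.0 kcal/mol for the reaction energy in electronic energy between the separate, relaxed molecules of the two sides at ωB97M-V/def2-TZVP//B3LYP-D3(BJ)/def2-SVP in the gas phase lies 8.4 kcal/mol over the calculated value.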